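`C=[C:6]1C[C:2](N)=[C:8](C)[NH:9]1`

Notes to self, working from the drawing. The reactant is a five-membered ring made of C2, C8, N9, C6 and one methylene carbon. C2 carries the amino group and C8 the methyl group, and the ring double bond joins these two atoms. N9 is the ring nitrogen with its hydrogen, bonded to C8 on one side and to C6 on the other. C6 carries the exocyclic methylene group. The ring methylene carbon links C6 to C2.

The reaction as drawn: `C=[C:6]1C[C:2](N)=[C:8](C)[NH:9]1>>[H]/[N:9]=[C:8](\C)[C@@:2]1(N)C[C:6]1=C`.

Reading across the arrow, C2-C6 forms and N9-C6 breaks. N9-C8 rises to a double bond, and C2-C8 drops to a single bond. C2 and C6 are both bonded to the ring methylene carbon, so the new bond closes a three-membered ring. On the right-hand side, C2 still has its amino group and is now singly bonded to C8, which holds the methyl group and is doubly bonded to N9. C6 still has its exocyclic methylene group. At the transition state, the reacting atoms C2, C6, N9 and C8 form a ring of four atoms.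

Two things are open: where the transition state lies on the path, and whether the bond that forms and the bond that breaks change together or one after the other.

Bookkeeping: the level is B3LYP-D3(BJ)/def2-SVP in the gas phase and the energies are given in electronic energy, unless something else is named; a barrier is counted from the minimum at the reactant end of the path. Likewise, charges are IAO charges and bond orders are Wiberg bond orders in the IAO basis.

Along the path, the atom to watch is C6, with its contacts to C2 and N9. At 25% of the stretch of the path in which the bonds change the electronic energy at B3LYP-D3(BJ)/def2-SVP in the gas phase is 33.1 kcal/mol above the minimum at the reactant end of the path, with C2-C6 at 2.23 Å (bond order 0.03), N9-C6 at 1.63 Å (0.93).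

Where does the transition state lie? The transition state comes at 63% of the stretch of the path in which the bonds change. How far have the bond changes come there, over all four bonds? Judged by how far the bond changes have come at the transition state, 56% on average (under 40% early, over 60% late), the transition state is central; the per cent of the stretch says where it lies on the way, which is another measure. The climb to this saddle point comes out as a barrier of 81.8 kcal/mol in electronic energy above the minimum at the reactant end of the path at B3LYP-D3(BJ)/def2-SVP in the gas phase. Right beside it stands a barrier of 85.3 kcal/mol in electronic energy above the minimum at the reactant end of the path at ωB97M-V/def2-TZVP//B3LYP-D3(BJ)/def2-SVP in the gas phase.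

Now C6 again, with C2 and N9. At 74% of the stretch of the path in which the bonds change the electronic energy at B3LYP-D3(BJ)/def2-SVP in the gas phase is 78.6 kcal/mol above the minimum at the reactant end of the path, with C2-C6 at 2.04 Å (bond order 0.51), N9-C6 at 2.47 Å (0.15). The point at 74% of that stretch is not the path's end: its energy stands 43.9 kcal/mol above the minimum at the product end of the path. The calculation gives a 34.7 kcal/mol reaction energy in electronic energy between the minima at the two ends of the path at B3LYP-D3(BJ)/def2-SVP in the gas phase.

Do N9-C6 and C2-C6 change together or one after the other? Along the path N9-C6 changes before C2-C6.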